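On seeing `n1c(C(OCC)=O)cc(COc2cc(C(F)(F)F)nc3cc(Cl)c[c:9](c23)[Cl:1])o1.c1cn[n-:4]c1>>[n:4]1(nccc1)-[c:9]1cc(Cl)cc2nc(C(F)(F)F)cc(OCc3onc(C(=O)OCC)c3)c21.[Cl-:1]`, the forecaster thought that C9 was only moderately activated. As drawn, the step is an attack of an anion at a halogen-bearing aromatic carbon. Two bonds change as drawn: C9-N4 forms and C9-Cl1 breaks, and chloride appears as the second product.

The forecaster reasoned that attack at C9 would push negative charge through the pyridine ring to the ring nitrogen, and that the trifluoromethyl group would help to stabilise it. The forecaster thought the second chlorine helped only inductively. It reasoned that the neighbouring alkoxy group would act as a donor and raise the cost somewhat. The forecaster judged the pyrazolide to be a soft, delocalised anion of no special strength as a nucleophile. The forecaster expected chloride to be a good leaving group, and it expected a single transition state with no deep addition intermediate. That transition state should look like a late addition, with C9-N4 largely formed. C9-Cl1 should be stretched beyond its normal value. The forecaster reasoned that the attraction between the two ions and molecules in contact would not be recovered, so that the intrinsic barrier would appear in full. The spread of the anionic charge over the quinoline should offset part of that cost.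

Now to the calculation. Behind energies and coordinates stands a neural network potential named OrbMol v2. Barriers count from the two partners' complex, in gas-phase electronic energy, save where noted.

For the substrate and the pyrazolide, the calculation puts the step at a 14.0 kcal/mol barrier. The blind guess of 17.0 kcal/mol for the barrier proved 3.0 kcal/mol too high. The energy balance of the whole step is a reaction energy of -33.9 kcal/mol, between the minima at either end, where the products remain together as one complex. One initial conformer lies behind the barrier.

Next, the geometry of the new bond. The optimised saddle point shows C9-N4 measuring 1.99 Å in the transition structure. The forecast of 1.85 Å for C9-N4 lay 0.14 Å too short. For comparison, the product shows C9-N4 at 1.42 Å in the path's last minimum.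

Bond orders (Wiberg) and charges are those of GFN2-xTB. On that count the new bond carries a C9-N4 bond order of 0.39 at the saddle, and the chlorine side carries a C9-Cl1 bond order of 0.94.

Now the distances around the chlorine. The reactant has C9-Cl1 measuring 1.74 Å at the path's reactant end, and the saddle point has a C9-Cl1 separation of 1.77 Å at the transition state. The guess of 2.05 Å for C9-Cl1 lay 0.28 Å too long. The potential approximates ωB97M-V in def2-TZVPD. To agree with DFT on like steps, the energy of the saddle point was lowered by three tenths of a kcal/mol.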